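`C[CH:7]([C:3]#N)[CH:4](N)[C:1](=O)O`

A ring of four atoms at the saddle point, C1, C3, C7 and C4, holds every bond that changes in the reaction `C[CH:7]([C:3]#N)[CH:4](N)[C:1](=O)O>>C/[CH:7]=[CH:4]\N.N#[C:3][C:1](=O)O`. A carbon-carbon bond forms, two carbon-carbon bonds break and a carbon-carbon single bond becomes a double bond: this pattern the step shares with the other members of its class, steps that start from one molecule, all from two public data sets, all recomputed at one level. Membership goes by the changing bonds and by which of them share an atom, not by what else the molecule bears; the largest member has 10 non-hydrogen atoms. The reactant `C[CH:7]([C:3]#N)[CH:4](N)[C:1](=O)O` is an open-chain carboxylic acid with C1 as its carboxyl carbon, which bears the carbonyl oxygen and the hydroxyl group. C4, bonded to C1, bears the amino group and one hydrogen. C7, bonded to C4, bears a methyl group, one hydrogen and the cyano group, whose carbon is C3. In the reactant C1 and C3 share no bond: the link between them runs through C4 and C7. In this one step C1-C3 forms, C4-C1 breaks, C7-C3 breaks and C4-C7 rises to a double bond. Two molecules come out of the one reactant. In `N#[C:3][C:1](=O)O`, cyanoformic acid, the carboxyl carbon C1 now bears the cyano group through the new bond to C3. In `C/[CH:7]=[CH:4]\N`, the new double bond joins C4, which bears the amino group and one hydrogen, to C7, which bears the methyl group and one hydrogen. The double bond is drawn with the methyl group and the amino group on the same side. Measured from the minimum at the reactant end of the path, the two barriers share one level, B3LYP-D3(BJ)/def2-SVP in the gas phase, which also gave geometries and harmonic frequencies; in this class one molecule passes through the saddle point. No vibration is ever at rest; what all of them keep at absolute zero is the zero-point energy, and its change enters the barrier. This step's barrier: 99.2 kcal/mol in electronic energy, 94.3 kcal/mol with zero-point energy; the correction is -4.9 kcal/mol. 406 steps of the class are counted: their median correction is -2.8 kcal/mol, and four of five run from -3.8 kcal/mol to -2.0 kcal/mol; this step's correction lies under that range. The rule to carry over: electronic barrier less 2.8 kcal/mol gives the barrier with zero-point energy, within 1.0 kcal/mol for at least four in five counted steps. What the median correction gives here, 96.4 kcal/mol, misses the computed 94.3 kcal/mol by 2.1 kcal/mol: outside the margin.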